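Which groups sit on or next to the reacting atoms of `FC(F)(F)c1ccc([N:4]=[N+:1]=[N-:9])cc1.C1CC1[CH:8]=[CH2:6]>>FC(F)(F)c1ccc([N:4]2[N:1]=[N:9][CH2:6][C@@H:8]2C2CC2)cc1`?

As drawn, from left to right, this step is a 1,3-dipolar cycloaddition of an azide to an alkene.

What stands on the left side? Two molecules. One is an aryl azide: a benzene ring with a trifluoromethyl group para to the azide chain. N4 is the chain's ring-bound nitrogen, N1 its centre and N9 its terminal atom. N1 is drawn with a positive formal charge and N9 with a negative one. The other molecule is an alkene with a cyclopropyl ring on C8, and C6 is its methylene end.

What stands on the right side? One molecule, `FC(F)(F)c1ccc(N2N=NC[C@@H]2C2CC2)cc1`, with a ring of five atoms: three nitrogens and two carbons. The aryl group and the cyclopropyl group stand on neighbouring members of that ring, and the formal charges of the azide have gone.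

Which bonds are new? Two bonds form. N4-C8 joins the aryl-bearing nitrogen to the cyclopropyl-bearing carbon, and N9-C6 joins the terminal nitrogen to the methylene end.

Which bonds are gone? As drawn, no link between two atoms is lost outright. N4-N1 drops to a single bond, and C8-C6 drops to a single bond.

What does the drawing add at C8 on the right side? C8 is a stereocentre, drawn with one configuration.

Energies, geometries and harmonic frequencies alike come from B3LYP-D3(BJ)/def2-SVP, gas phase; the class is one in which two molecules become one; both reaction energies are taken between the separate, relaxed molecules of the two sides, the reactant side's energy being taken off the product side's.

This step has an electronic reaction energy of -29.5 kcal/mol; with zero-point energy it stands at -25.3 kcal/mol: a correction of +4.2 kcal/mol.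

Zero-point energy is what vibrations hold even at absolute zero; where two molecules join, part of their translation and rotation turns into new vibrations, which add to the product side's zero-point energy.

For the 22,029 computed steps of whatever class in which two molecules become one, the largest with 28 non-hydrogen atoms, the median correction is +4.5 kcal/mol, four in five from +3.4 kcal/mol to +5.6 kcal/mol; for a step whose class is not counted, that gives: electronic reaction energy plus 4.5 kcal/mol, margin 1.1 kcal/mol. That margin comes from the classes counted, most of them cycloadditions, and holds less often outside them.

The 636 steps counted for this class have their median correction at +4.0 kcal/mol, and four in five of the corrections lie between +3.6 kcal/mol and +4.5 kcal/mol; this step's own correction lies inside that range.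

The class's rule gives a further step's reaction energy with zero-point energy as its electronic reaction energy plus 4.0 kcal/mol, give or take 0.5 kcal/mol (how far that range reaches from its median); a margin here is on the correction alone, not on the reaction energy's own accuracy.

The coarser rule, worked on this step, gives -25.0 kcal/mol where the calculation has -25.3 kcal/mol: 0.3 kcal/mol apart, inside the coarser rule's margin of 1.1 kcal/mol.

Worked with the class's median, -29.5 kcal/mol plus 4.0 kcal/mol comes to -25.5 kcal/mol, 0.2 kcal/mol from the computed -25.3 kcal/mol, inside the class's margin of 0.5 kcal/mol; on this step the class's rule is the closer of the two.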